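In `CO[c:1]1o[cH:2][cH:3][cH:5]1.CC(=O)OC[CH:6]=[O:8]>>CO[C@:1]12O[C@H:2]([CH:3]=[CH:5]1)[C@@H:6](COC(C)=O)[O:8]2` two bonds have to be made, C2-C6 and C1-O8. What has to give way for them? C6-O8 drops to a single bond, C2-C3 and C5-C1 drop to single bonds, and C3-C5 rises to a double bond. C1 carries the methoxy group, and C6 carries the acetoxymethyl group. As drawn, from left to right, this step is a hetero-Diels-Alder reaction of a diene with a heterodienophile. At the saddle point the reacting atoms form a ring of six atoms, and the arrangement is exo.

That saddle point and the minima on both sides were optimised at B3LYP-D3(BJ)/def2-SVP in the gas phase; every other level here is a single point on those geometries. What has to be known now? How high is the barrier at that level, how far does the number differ at each of the others, and how do the two sides of the reaction stand in energy? One convention comes ahead of the numbers: what follows is electronic energy at B3LYP-D3(BJ)/def2-SVP in the gas phase, with each barrier counted from the separated molecules, wherever nothing else is named.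

Start with the shifts, and with the two levels whose names begin as the geometry's own does. From B3LYP-D3(BJ)/def2-SVP to B3LYP/6-31G(d)//B3LYP-D3(BJ)/def2-SVP the barrier, counted from the separated molecules, rises by 4.8 kcal/mol; both barriers are in electronic energy in the gas phase. The second of the two carries the dispersion term again, on another basis set. From B3LYP-D3(BJ)/def2-SVP to B3LYP-D3(BJ)/def2-TZVP//B3LYP-D3(BJ)/def2-SVP the barrier, counted from the separated molecules, rises by 3.8 kcal/mol; both barriers are in electronic energy in the gas phase. Does the name of the level count on that same basis set? A different name stands next. From B3LYP-D3(BJ)/def2-SVP to M06-2X/def2-TZVP//B3LYP-D3(BJ)/def2-SVP the barrier, counted from the separated molecules, rises by 4.5 kcal/mol; both barriers are in electronic energy in the gas phase. Two levels remain, each on the basis set of the geometry's own level. From B3LYP-D3(BJ)/def2-SVP to PBE0-D3(BJ)/def2-SVP//B3LYP-D3(BJ)/def2-SVP the barrier, counted from the separated molecules, falls by 3.2 kcal/mol; both barriers are in electronic energy in the gas phase. The last one is a separate case again, and it needs its own check. From B3LYP-D3(BJ)/def2-SVP to ωB97X-D/def2-SVP//B3LYP-D3(BJ)/def2-SVP the barrier, counted from the separated molecules, rises by 1.7 kcal/mol; both barriers are in electronic energy in the gas phase.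

A shift leaves the height itself open, and the sceptic wants the heights in the same order. With the saddle point and the minima on both sides kept as optimised at B3LYP-D3(BJ)/def2-SVP, the barrier in electronic energy above the separated molecules in the gas phase comes to 10.8 kcal/mol at B3LYP-D3(BJ)/def2-SVP, 15.6 kcal/mol at B3LYP/6-31G(d), 14.6 kcal/mol at B3LYP-D3(BJ)/def2-TZVP, 15.3 kcal/mol at M06-2X/def2-TZVP, 7.6 kcal/mol at PBE0-D3(BJ)/def2-SVP and 12.5 kcal/mol at ωB97X-D/def2-SVP.

What, then, of the two ends of the path? The geometry's own level has a reaction energy of -4.7 kcal/mol at B3LYP-D3(BJ)/def2-SVP in the gas phase, in electronic energy, between the separate, relaxed molecules of the two sides. Next stands a reaction energy of 0.5 kcal/mol at B3LYP/6-31G(d)//B3LYP-D3(BJ)/def2-SVP in the gas phase, in electronic energy, between the separate, relaxed molecules of the two sides. Beside it comes a reaction energy of 1.3 kcal/mol at B3LYP-D3(BJ)/def2-TZVP//B3LYP-D3(BJ)/def2-SVP in the gas phase, in electronic energy, between the separate, relaxed molecules of the two sides. The following name brings a reaction energy of -5.3 kcal/mol at M06-2X/def2-TZVP//B3LYP-D3(BJ)/def2-SVP in the gas phase, in electronic energy, between the separate, relaxed molecules of the two sides. Last come a reaction energy of -12.0 kcal/mol at PBE0-D3(BJ)/def2-SVP//B3LYP-D3(BJ)/def2-SVP in the gas phase, in electronic energy, between the separate, relaxed molecules of the two sides and a reaction energy of -8.3 kcal/mol at ωB97X-D/def2-SVP//B3LYP-D3(BJ)/def2-SVP in the gas phase, in electronic energy, between the separate, relaxed molecules of the two sides.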